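In `CS[C:8]([O:4][CH2:5][C:7](C)=[CH2:2])=[S:9]>>CS[C:8](=[O:4])[S:9][CH2:2][C:7](C)=[CH2:5]`, C8 carries a methylthio group, C7 carries a methyl group, and C2 and C5 are both methylene carbons. As drawn, from left to right, this step is a [3,3] rearrangement of an O-allylic thiono compound to the S-allylic thiolo compound, drawn as one step. The reactant, `[CH2:2]=[C:7](C)[CH2:5][O:4][C:8](=[S:9])SC`, is a dithiocarbonate in which C8 bears the thione sulfur S9 and the oxygen O4; a methallyl group is bound to O4 through C5, and its alkene unit lies between C7 and C2. The product, `[CH2:5]=[C:7](C)[CH2:2][S:9][C:8](=[O:4])SC`, is an isomeric dithiocarbonate in which C8 is a carbonyl carbon bearing O4 and the methallyl group is bound to S9 through C2, with its alkene unit between C7 and C5. S9-C2 is the new bond on the product side, and O4-C5 is lost. C8-O4 and C5-C7 each rise to a double bond. S9-C8 and C7-C2 each drop to a single bond. Both levels are run on one set of geometries, from B3LYP-D3(BJ)/def2-SVP; the energies are electronic, in the gas phase; by reaction energy is meant the difference between the reactant and the product, each at its lowest located minimum. For this step the calculation gives a reaction energy of -14.1 kcal/mol at M06-2X/def2-TZVP and of -15.7 kcal/mol at ωB97M-V/def2-TZVP; that is a shift of -1.6 kcal/mol. For this class (344 counted steps), the median shift is -1.4 kcal/mol and eight of ten fall between -1.8 kcal/mol and -1.1 kcal/mol; this step, one of those counted, lies inside that span. Given a further step of the class, the class's rule gives that step's reaction energy at ωB97M-V/def2-TZVP as the one at M06-2X/def2-TZVP less 1.4 kcal/mol, give or take 0.4 kcal/mol, that span's farthest reach from its median; the margin tells how well the one level can stand in for the other in this class, not how accurate either is. Worked on this step, -14.1 kcal/mol less 1.4 kcal/mol makes -15.5 kcal/mol; the value computed at ωB97M-V/def2-TZVP is -15.7 kcal/mol, 0.2 kcal/mol away, inside the margin.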